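Which bonds have to be made and broken, named by their atom labels, in `O=[C:8]=[NH:9].C#[C:4][CH:5](C=C)[NH2:7]>>C#[C:4][C:8](=O)[NH2:9].[H]/[N:7]=[CH:5]/C=C`?

Sorted by what happens to the bonds, this step stands with steps that start from two molecules, from a public data set, recomputed at one level, in which likewise a carbon-carbon bond forms, a hydrogen-nitrogen bond forms, a carbon-carbon bond breaks, a hydrogen-nitrogen bond breaks, a carbon-nitrogen single bond becomes a double bond and a carbon-nitrogen double bond becomes a single bond. Of a structure only the changing bonds, and which of them have an atom in common, decide on membership; 10 non-hydrogen atoms is the largest member's size.

What are the two molecules? One is isocyanic acid: C8 stands between oxygen and N9, with a double bond to each, and N9 bears one hydrogen. The other is an amine: C5 bears a hydrogen, a vinyl group, the amino nitrogen N7 and an ethynyl group, whose inner carbon is C4. H7 is one of the two hydrogens on N7.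

Which bonds change? C4-C5 breaks and C8-C4 forms, and the ethynyl group changes partners. H7-N7 breaks and N9-H7 forms, and H7 changes partners. C5-N7 rises to a double bond. C8-N9 drops to a single bond.

What do the reacting atoms form at the saddle point? C4, C8, N9, H7, N7 and C5, in that sequence, form a ring of six atoms.

What is new in the products? One is a primary amide: C8 now bears the ethynyl group, and N9 carries two hydrogens. The other is an imine, with a double bond between C5 and N7 and one hydrogen on N7.

Measured from the separated molecules, the two barriers share one level, B3LYP-D3(BJ)/def2-SVP in the gas phase, which also gave geometries and harmonic frequencies; in this class two molecules meet at the saddle point. The zero-point energy is the vibrational energy left at absolute zero; the saddle point's share less the starting point's is added to the electronic barrier. +0.7 kcal/mol: that is the correction of this step, whose barrier is 41.3 kcal/mol in electronic energy and 42.0 kcal/mol with zero-point energy. 91 of this class's steps give a median correction of -1.6 kcal/mol; their middle four fifths span -3.0 kcal/mol to -0.1 kcal/mol; the step told here lies over that range. On a further step of the class take 1.6 kcal/mol off the electronic barrier and keep a margin of 1.5 kcal/mol: that held in at least four of five counted steps. Checked on this step itself: 39.7 kcal/mol from the rule, 42.0 kcal/mol from the calculation, a distance of 2.3 kcal/mol, outside the margin. With the geometries unchanged, a better level, ωB97M-V/def2-TZVP, gives this step an electronic barrier of 51.8 kcal/mol.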